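Start with the groups as drawn: on one side of the ester oxygen stands a carbon with a double-bonded sulfur and a methylsulfanyl group, and on the other a carbon with a trifluoromethyl group and a methyl group. Here is the whole reaction: `CS[C:2](=[S:4])[O:7][C@@H:8](C(F)(F)F)[CH3:5]>>CS[C:2]([SH:4])=[O:7].FC(F)(F)[CH:8]=[CH2:5]`. As drawn, from left to right, this step is a Chugaev elimination.

What is the reactant, then? You have a single molecule, a xanthate ester. C2 carries S4 as its thiocarbonyl sulfur, O7 as the ester oxygen and the methylsulfanyl group. O7 links C2 to C8. C8 is a stereocentre as drawn, and it bears one hydrogen, the trifluoromethyl group and C5. C5 is the methyl carbon, and H5 is one of its three hydrogens.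

Which bonds change? Take H5: H5-C5 breaks and H5-S4 forms. C8-O7 breaks as well, and the one molecule comes apart into two. So one bond forms and two break. In the fragment that keeps C2, O7-C2 rises to a double bond and C2-S4 drops to a single bond. This fragment is `CS[C:2](=[O:7])[SH:4]`, with O7 now a carbonyl oxygen and S4 a thiol sulfur bearing H5, and the methylsulfanyl group stays on C2. In the other fragment C5-C8 rises to a double bond. This is `[CH2:5]=[CH:8]C(F)(F)F`, with C5 a terminal methylene and C8 bearing its hydrogen and the trifluoromethyl group. And at the saddle point? There the reacting atoms H5, S4, C2, O7, C8 and C5 form a ring of six atoms.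

Electronic energies in the gas phase, barriers from the reactant at its lowest located minimum; both levels on geometries from B3LYP-D3(BJ)/def2-SVP. Between M06-2X/def2-TZVP and ωB97M-V/def2-TZVP this step's barrier moves by -1.6 kcal/mol: from 50.3 kcal/mol to 48.7 kcal/mol. Of its class 94 steps are computed alike: for them that move has a median of -1.6 kcal/mol, and eight of ten lie between -2.0 kcal/mol and -1.1 kcal/mol: this step lies inside that span. In eight of ten or more of these steps the class's median, added to the barrier at M06-2X/def2-TZVP, gave the barrier at ωB97M-V/def2-TZVP to within 0.5 kcal/mol: on a next step of the class computed alike allow for that much. On this step itself 50.3 kcal/mol with the median added gives 48.7 kcal/mol, 0.0 kcal/mol from the 48.7 kcal/mol at ωB97M-V/def2-TZVP: within that allowance; without the median added the miss is 1.6 kcal/mol; this step is itself among the 94 steps counted.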